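`Cc1ccc([C:5]2=[CH:4][CH:3]=[CH:9][C@H:7]2[SiH3:1])cc1>>Cc1ccc([C:5]2([SiH3:1])[CH:4]=[CH:3][CH:9]=[CH:7]2)cc1`

`F[C:5]1=[CH:4][CH:3]=[CH:9][C@H:7]1[SiH3:1]>>F[C:5]1([SiH3:1])[CH:4]=[CH:3][CH:9]=[CH:7]1`

Taken from left to right as drawn, the one reaction is a [1,5]-sigmatropic shift of a silyl group around a cyclopentadiene ring and so is the other.

In the 4-methylphenyl member and the fluoro member alike, the left-hand side is a five-membered carbon ring with two double bonds and a silyl group on its one saturated carbon. That carbon is C7, which also bears a hydrogen. On the right-hand side of both reactions the silyl group stands on C5, which is now the saturated ring carbon, and C7 is a doubly bonded ring carbon. The right-hand side has a new bond, Si1-C5, and the Si1-C7 bond is lost. In the ring, C7-C9 rises to a double bond and C4-C3 rises to a double bond, while C5-C4 drops to a single bond and C3-C9 drops to a single bond. The one group that is changed is the substituent on C5: a 4-methylphenyl ring, attached through one of its carbons, in the 4-methylphenyl member, and a fluorine atom in the fluoro member. It stands on C5 on both sides, and so on an atom whose bonds change, one ring bond away from C7. On the right-hand side C5 holds both this group and the silyl group.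

Reactants and products keep the structures optimised at B3LYP-D3(BJ)/def2-SVP, where their harmonic frequencies are computed as well; for both members the reaction energy is taken between the reactant and the product, each at its lowest located minimum, right-hand side less left-hand side; neither the level nor the medium changes: each number is a reaction energy at B3LYP-D3(BJ)/def2-SVP in the gas phase; which member has the lower, that is the more negative, reaction energy is said only for differences above 1.0 kcal/mol; each free energy is that of ideal gases at 1 atm and 298.15 K. For the reaction energy in electronic energy the calculation returns 7.6 kcal/mol for the 4-methylphenyl member and 9.3 kcal/mol for the fluoro member; the 4-methylphenyl member's reaction energy is the lower of the two, by 1.7 kcal/mol. In free energy, 7.3 kcal/mol is computed as the reaction energy of the 4-methylphenyl member, 9.3 kcal/mol as that of the fluoro member; the difference comes to 2.0 kcal/mol, and the lower value belongs to the 4-methylphenyl member. On paper, the fluoro member's reaction forwards and the 4-methylphenyl member's backwards add up to an exchange, whose energy is the fluoro member's reaction energy less the 4-methylphenyl member's. Between electronic energy and free energy the shifts in reaction energy are -0.3 kcal/mol for the 4-methylphenyl member, 0.0 kcal/mol for the fluoro member; the difference was +1.7 kcal/mol and becomes +2.0 kcal/mol: a change of 0.3 kcal/mol. The count for this class covers 127 pairs built from 106 reactions: by size, reaction energies shift by 0.3 kcal/mol in the median and differences change by 0.4 kcal/mol; eight in ten differences change by no more than 0.7 kcal/mol; 108 pairs can be ranked in electronic energy, and in free energy the ranking is unchanged in 98, reversed in none and lost, as too close, in 10; that count includes this pair. If the pair is a new one of this class, estimate the difference in free energy by the one in electronic energy; eight times out of ten the two lie within 0.7 kcal/mol; the lower member stays the lower in 98 of 108 pairs that can be ranked; here the difference is no steadier than a single reaction energy, whose median shift is 0.3 kcal/mol against 0.4 kcal/mol; the accuracy of the harmonic treatment is not what these counts test. For this pair the rule is off by 0.3 kcal/mol, a miss within the 0.7 kcal/mol that covers eight pairs in ten; in electronic energy as in free energy, the lower reaction energy belongs to the 4-methylphenyl member.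

How often such an estimate holds was counted on some computed cases of the class; for further cases it may hold less often.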